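`Clc1ccc([C:2]([CH:8]=[C:7]=[O:10])=[O:6])cc1.FC(F)(F)[CH:1]=[O:5]>>FC(F)(F)[C@@H:1]1[O:6][C:2](c2ccc(Cl)cc2)=[CH:8][C:7](=[O:10])[O:5]1`

`Clc1ccc([C:2]([CH:8]=[C:7]=[O:10])=[O:6])cc1.[CH2:1]=[O:5]>>Clc1ccc([C:2]2=[CH:8][C:7](=[O:10])[O:5][CH2:1][O:6]2)cc1`

The two reactions shown share their class: either one, taken from left to right as drawn, is a [4+2] cycloaddition of an alpha-oxoketene with a carbonyl compound to a 1,3-dioxin-4-one.

One change between the two: the trifluoromethyl member has a trifluoromethyl group on C1 where the hydrogen member has a hydrogen. Left-hand side, both members: the same alpha-oxoketene plus a carbonyl compound. In the alpha-oxoketene, C2 carries the chlorophenyl ring and a double bond to O6, and has a single bond to C8; C8 is double-bonded to C7, and C7 is double-bonded to O10. In the carbonyl compound, C1 is double-bonded to O5 and also holds one hydrogen and the group that varies. Right-hand side, both members: one molecule with a six-membered ring. Round the ring: C1, O6, C2, C8, C7, O5, back to C1. Two bonds are new, O6-C1 and C7-O5, and no bond breaks. C1-O5 drops to a single bond, O6-C2 drops to a single bond, and C8-C7 drops to a single bond. C2-C8 rises to a double bond. The varied group sits on C1 on both sides, right on an atom whose bonds change: on the left it is attached to the carbonyl carbon, on the right to the ring carbon between O5 and O6. That ring carbon has one hydrogen and the trifluoromethyl group in the trifluoromethyl member, two hydrogens in the hydrogen member.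

Gas phase and electronic energy are common to the four reaction energies; the same structures, those optimised at B3LYP-D3(BJ)/def2-SVP, are used at both levels; a reaction energy is, for both members, the difference between the separate, relaxed molecules of the two sides, left-hand side subtracted from right-hand side; a difference of 1.0 kcal/mol or less is too close to call; above that, the lower reaction energy is the more negative or less positive one.

Taken at M06-2X/def2-TZVP, the reaction energy is -36.5 kcal/mol in the trifluoromethyl member's case and -37.7 kcal/mol in the hydrogen member's: a difference of 1.2 kcal/mol, and the hydrogen member lies lower.

At ωB97M-V/def2-TZVP, -34.1 kcal/mol is computed as the reaction energy of the trifluoromethyl member, -34.9 kcal/mol as that of the hydrogen member; with a difference of 0.8 kcal/mol no lower member is named.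

Run the hydrogen member's reaction forwards and the trifluoromethyl member's backwards, on paper: the energy of that exchange is the hydrogen member's reaction energy less the trifluoromethyl member's.

From M06-2X/def2-TZVP to ωB97M-V/def2-TZVP, +2.4 kcal/mol is the shift of the trifluoromethyl member's reaction energy and +2.8 kcal/mol that of the hydrogen member's; the difference between the two changes by 0.4 kcal/mol, from -1.2 kcal/mol to -0.8 kcal/mol.

The count for this class covers 824 pairs built from 468 reactions: by size, reaction energies shift by 1.9 kcal/mol in the median and differences change by 0.3 kcal/mol; eight in ten differences change by no more than 0.5 kcal/mol; ranking is possible at M06-2X/def2-TZVP for 567 pairs: at ωB97M-V/def2-TZVP the ranking comes out the same in 527, opposite in none, too close to call in 40; this pair was itself counted.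

For one more pair from the class, no correction is applied: the difference at M06-2X/def2-TZVP is taken over at ωB97M-V/def2-TZVP, and eight times out of ten that misses by 0.5 kcal/mol or less; in 527 of the 567 ranked pairs the lower member stays the same; the 0.3 kcal/mol of a difference compares with 1.9 kcal/mol for a reaction energy on its own: at least double; the counts compare one setting with the other and give no verdict on either level.

This pair: a change of 0.4 kcal/mol in the difference, within the 0.5 kcal/mol that covers eight pairs in ten; the hydrogen member lies lower at M06-2X/def2-TZVP, while at ωB97M-V/def2-TZVP no lower member can be named.

How often such an estimate holds was counted on some computed cases of the class; for further cases it may hold less often.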